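Read the drawing first: `COC(=O)[N:4]=[N+:8]=[N-:3].C[C:6](C1CCC1)=[CH2:7]>>COC(=O)[N:4]1[N:8]=[N:3][CH2:7][C@@:6]1(C)C1CCC1`.

On the azide, N4 carries a methoxycarbonyl group, whose carbonyl carbon is the atom bonded to N4. Next to N4 stands N8, the central nitrogen of the chain, with a formal positive charge. N4 is doubly bonded to N8, and N8 is doubly bonded to N3. N3 closes the chain, with a formal negative charge and with no substituent at all. On the alkene, C6 and C7 share the double bond. C6 bears a methyl group and a cyclobutyl group, while C7 is a methylene end with two hydrogens.

Comparing the two sides of the drawing, N4 ends up bonded to C6 and N3 ends up bonded to C7. Two bonds form, N4-C6 and N3-C7, and a new ring closes through N4, N8, N3, C7 and C6. N4-N8 drops to a single bond, and C6-C7 drops to a single bond. The methoxycarbonyl group stays on N4, and the methyl and cyclobutyl groups stay on C6, so the two substituted atoms end up bonded to each other, while C7 stands beside N3 as a ring methylene.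

The step drawn here, read from left to right, is a 1,3-dipolar cycloaddition of an azide to an alkene.

Two conventions come next. Here the level is B3LYP-D3(BJ)/def2-SVP in the gas phase, energies are told in electronic energy and a barrier is measured from the complex of the two partners, save where something else is named. The bond orders are of Wiberg's kind, in the IAO basis.

Where on the path does the transition state lie? The transition state is reached at 40% of the stretch of the path in which the bonds change.

How high is the barrier over the complex? For the path itself, the calculation arrives at a barrier that comes to 18.3 kcal/mol above the complex of the two partners, in electronic energy at B3LYP-D3(BJ)/def2-SVP in the gas phase. Beside it stands a barrier that comes to 23.3 kcal/mol above the complex of the two partners, in electronic energy at ωB97M-V/def2-TZVP//B3LYP-D3(BJ)/def2-SVP in the gas phase. The path runs in one stage.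

How far have the two forming bonds come at that transition state? At the transition state the two forming bonds stand, on average, at 31% of their change in bond order; under 40% counts as early and over 60% as late, so it is early; the per cent of the stretch measures something else, the place on the way.

Now look at the two pairs of atoms, N4 with C6 and N3 with C7: once 51% of the stretch of the path in which the bonds change lies behind, the electronic energy at B3LYP-D3(BJ)/def2-SVP in the gas phase has come to 17.2 kcal/mol above the complex of the two partners; N4-C6 measures 2.16 Å (bond order 0.34), N3-C7 measures 1.99 Å (0.53).

Read the same pairs again, N4 with C6 and N3 with C7: once 99% of that stretch lies behind, the energy has come to -11.8 kcal/mol; N4-C6 measures 1.66 Å (bond order 0.83), N3-C7 measures 1.49 Å (0.98).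

From the point at 99% of that stretch the energy has 12.0 kcal/mol yet to fall to the minimum at the product end of the path. The whole step has a reaction energy that comes to -23.8 kcal/mol between the minima at the two ends of the path, in electronic energy at B3LYP-D3(BJ)/def2-SVP in the gas phase.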